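`[Cl:9][C:8][Cl:7].CC(C)(c1ccc(C#N)cc1)[C:2]#[CH:5]`

The question is how far along its path the saddle point of this step lies, how that goes with the reaction energy inside its class and from class to class, and whether this step goes with its class.

Read off the structures as drawn, the reacting atoms carry the following groups. C8 bears two chlorine atoms, Cl7 and Cl9, and nothing else. C5 is the terminal alkyne carbon and bears one hydrogen. C2, the other alkyne carbon, bears a quaternary carbon, and that carbon carries two methyl groups and a phenyl ring. The phenyl ring has a cyano group para to the quaternary carbon. The reaction as drawn is `[Cl:9][C:8][Cl:7].CC(C)(c1ccc(C#N)cc1)[C:2]#[CH:5]>>CC(C)(c1ccc(C#N)cc1)[C:2]1=[CH:5][C@:8]1([Cl:9])[Cl:7]`. The step drawn here, read from left to right, is an addition of a singlet carbene to an alkyne (a cyclopropene forms).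

The carbene is `[Cl:9][C:8][Cl:7]`, the alkyne is `[CH:5]#[C:2]C(C)(C)c1ccc(C#N)cc1`, and the product is `CC(C)([C:2]1=[CH:5][C:8]1([Cl:9])[Cl:7])c1ccc(C#N)cc1`. In the carbene, C8 has two bonds, one to Cl7 and one to Cl9. In the alkyne, C5-C2 is drawn as a triple bond. The reacting atoms are three carbons: one from the carbene and two from the alkyne. Two bonds form, C8-C5 and C8-C2. Both new bonds end on C8, so C8 has four bonds in the product, to Cl7, Cl9, C5 and C2. The product holds a three-membered ring. Its members are C2, C5 and C8, and C5-C2 is drawn there as a double bond. The two chlorine atoms both stand on the ring atom C8. No bond breaks as drawn: Cl9-C8 and C8-Cl7 are drawn single on both sides of the arrow. C5 keeps its hydrogen and C2 keeps the quaternary carbon. The methyl groups, the phenyl ring and the cyano group stand in the product as they stand in the alkyne. Every atom of the carbene and the alkyne is found in the product, and nothing leaves.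

Energies are electronic, at B3LYP-D3(BJ)/def2-SVP in the gas phase, counted from the complex of the two partners; how far a bond has come means the share made of its change in Wiberg bond order between the path's two ends. 3.6 kcal/mol is the barrier, -66.9 kcal/mol the reaction energy. The saddle point has C8-C5 at 2.61 Å (bond order 0.26) and C8-C2 at 2.16 Å (bond order 0.28). On the mean the two forming bonds have come 25% of their way at the saddle point; the 45 steps of its class computed alike show a median of 26%, eight of ten between 18% and 31%: this step lies inside that span. Cut in two at their median reaction energy, -66.8 kcal/mol, these steps part so: the more downhill half has its saddle points at a median of 26%, the other half at 24%: 2 points apart, the more downhill half the further along, but step by step the tie runs the other way (a correlation of +0.56 between reaction energy and progress): in this class the two halves do not part clearly; this step is of the more downhill half. Its class beside two others computed alike, in the order of their median reaction energies; each gives that median and the median of how far the bonds have come at the saddle points: this step's class, 45 steps: -66.8 kcal/mol, 26%; a [3,3]-sigmatropic rearrangement of an allylic cyanate or thiocyanate to an isocyanate or isothiocyanate, 162 steps: -29.8 kcal/mol, 38%; a cheletropic loss of carbon monoxide from a cyclic ketone to a diene, 333 steps: +28.4 kcal/mol, 58%. Within 8 points of the median of this step's class: there lie eight of ten or more of its steps, and so much a next step of the class has to allow for.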